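`CCOC(=O)/[CH:8]=[CH:9]/[O:2][CH2:6][C:7]#[CH:5]>>CCOC(=O)[C@H:8]([CH:5]=[C:7]=[CH2:6])[CH:9]=[O:2]`

`O=[N+]([O-])c1ccc(/[CH:8]=[CH:9]/[O:2][CH2:6][C:7]#[CH:5])cc1>>O=[N+]([O-])c1ccc([C@H:8]([CH:5]=[C:7]=[CH2:6])[CH:9]=[O:2])cc1`

Taken from left to right as drawn, the one reaction is a propargyl Claisen-type [3,3]-sigmatropic rearrangement to an allene and so is the other.

The ethoxycarbonyl member and the 4-nitrophenyl member share one chain on the left-hand side: a terminal alkyne, C5 triple-bonded to C7, with C7 joined to the methylene carbon C6, C6 joined to the ether oxygen O2, O2 joined to C9, and C9 double-bonded to C8. The right-hand side of each reaction is an aldehyde and an allene in one molecule. C9 is the aldehyde carbon, double-bonded to O2, and C5, C7 and C6 form the allene chain, with C6 as its methylene end. C8 is a stereocentre there, bearing C9, C5, a hydrogen and the varied group. One bond is new on the right-hand side: C8-C5 forms. One is gone: O2-C6 breaks. C9-O2 rises to a double bond, and C6-C7 rises to a double bond. C8-C9 drops to a single bond, and C7-C5, triple on the left-hand side, is double on the right-hand side. The one group that is changed stands on C8: an ethoxycarbonyl group, attached through its carbonyl carbon, in the ethoxycarbonyl member, and a 4-nitrophenyl group, attached through a ring carbon, in the 4-nitrophenyl member. On both sides of each reaction this group sits directly on C8, an atom whose bonds change, and next to C9 and C5 on the right-hand side.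

Two reaction energies within 1.0 kcal/mol of each other are too close to call; otherwise the more negative one is named as the lower; the reaction energies compared are electronic ones, for the gas phase; right-hand side less left-hand side, taken between the reactant and the product, each at its lowest located minimum: that is either member's reaction energy; reactants and products keep the structures optimised at B3LYP-D3(BJ)/def2-SVP, at whichever level their energy is computed.

The ethoxycarbonyl member has a reaction energy of -15.9 kcal/mol at B3LYP-D3(BJ)/def2-SVP, the 4-nitrophenyl member one of -18.1 kcal/mol, so that the 4-nitrophenyl member lies 2.2 kcal/mol lower.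

At B3LYP-D3(BJ)/def2-TZVP the reaction energy of the ethoxycarbonyl member is -16.2 kcal/mol and that of the 4-nitrophenyl member -18.3 kcal/mol, so that the 4-nitrophenyl member lies 2.1 kcal/mol lower.

The 4-nitrophenyl member's reaction energy less the ethoxycarbonyl member's equals the energy of an exchange on paper, in which the 4-nitrophenyl member's reaction runs forwards and the ethoxycarbonyl member's backwards.

The step from B3LYP-D3(BJ)/def2-SVP to B3LYP-D3(BJ)/def2-TZVP changes the reaction energy of the ethoxycarbonyl member by -0.3 kcal/mol and that of the 4-nitrophenyl member by -0.2 kcal/mol; the difference reads -2.2 kcal/mol at B3LYP-D3(BJ)/def2-SVP and -2.1 kcal/mol at B3LYP-D3(BJ)/def2-TZVP and so changes by 0.1 kcal/mol.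

For 79 pairs from 54 reactions of the class, signs aside, the median is 0.3 kcal/mol for a reaction energy's shift and 0.4 kcal/mol for a difference's change, and 0.9 kcal/mol bounds the change in eight pairs out of ten; a lower member can be named at B3LYP-D3(BJ)/def2-SVP in 69 pairs: at B3LYP-D3(BJ)/def2-TZVP the same member is lower in 65, the other in none, and the call is too close in 4; that count includes this pair.

For one more pair from the class, take the difference at B3LYP-D3(BJ)/def2-TZVP to be its value at B3LYP-D3(BJ)/def2-SVP: within 0.9 kcal/mol of that value eight times out of ten; the ranking is kept in 65 of 69 ranked pairs; here the difference is no steadier than a single reaction energy, whose median shift is 0.3 kcal/mol against 0.4 kcal/mol; agreement between the two settings is counted; the accuracy of either level is a separate matter.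

For this pair the rule is off by 0.1 kcal/mol, a miss within the 0.9 kcal/mol that covers eight pairs in ten; and the 4-nitrophenyl member keeps the lower reaction energy from B3LYP-D3(BJ)/def2-SVP to B3LYP-D3(BJ)/def2-TZVP.

How often such an estimate holds was counted on some computed cases of the class; for further cases it may hold less often.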